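The first thought on seeing `C/[CH:9]=[CH:4]\[N:6]=[CH:2]/O>>C[CH:9]1[CH:2](O)[N:6]=[CH:4]1` is of a conjugated chain closing on itself into a four-membered ring. C2-C9 forms between the two chain ends, C4-N6 rises to a double bond, and C4-C9 and C2-N6 each drop to a single bond. A methyl group sits on C9 and a hydroxyl group on C2.

The forecaster pictured a four-electron electrocyclic closure of an aza analogue of a diene. The forecaster assumed that the chain must adopt a cisoid arrangement about C4-N6 before closing. The two termini would have to rotate in a conrotatory sense. The methyl group should give its terminus slight help as a weak donor. The hydroxyl group should leave a carbon bearing nitrogen and oxygen in the product. The forecaster judged that neither group should change the nature of the process. It reasoned that the new sigma bond could not repay the lost conjugation and the tight angles of the ring. The forecaster concluded that the step should be clearly uphill. It reasoned that an uphill step should have a late transition state resembling the product. At that transition state the terminal carbons should already be pyramidalized, and C4-N6 should be largely double. The forming bond C2-C9 should lie inside a van der Waals contact yet beyond a normal single bond. The forecaster argued that ring opening of the product should itself be hard; it reasoned that the closure should pay the energy difference on top of that.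

On the course of the closure, the path has a single stage. As a convention for the energies that come next, barriers are counted from the minimum at the reactant end of the path; unless something else is named they are given in electronic energy, in the gas phase, at ωB97M-V/def2-TZVP//B3LYP-D3(BJ)/def2-SVP. The closure as a whole carries a 14.5 kcal/mol reaction energy in electronic energy between the minima at the two ends of the path at ωB97M-V/def2-TZVP//B3LYP-D3(BJ)/def2-SVP in the gas phase. The barrier in electronic energy above the minimum at the reactant end of the path in the gas phase, always with the saddle point and the minima on both sides as optimised at B3LYP-D3(BJ)/def2-SVP, comes to 60.1 kcal/mol at B3LYP-D3(BJ)/def2-SVP, 62.3 kcal/mol at M06-2X/def2-TZVP and 60.3 kcal/mol at ωB97M-V/def2-TZVP. The blind forecast of 41.0 kcal/mol for the barrier in electronic energy above the minimum at the reactant end of the path at ωB97M-V/def2-TZVP//B3LYP-D3(BJ)/def2-SVP in the gas phase lies 19.3 kcal/mol under the calculated value.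

Now the forming bond. The optimised structures have C2-C9 at 1.57 Å at the product end of the path and C2-C9 at 2.19 Å at the transition state. The forecast of 2.15 Å for C2-C9 is 0.04 Å shorter than the calculated value and counts as a hit.

Charges and bond orders need a convention of their own: charges are IAO charges and bond orders are Wiberg bond orders in the IAO basis, at B3LYP-D3(BJ)/def2-SVP. The carbon with the methyl group has -0.19 e on C9 at the reactant end of the path and -0.25 e on C9 at the transition state. The carbon with the hydroxyl group has 0.23 e on C2 at the reactant end of the path and 0.25 e on C2 at the transition state. Of the four changing bonds, the calculation has C2-C9 with a bond order of 0.47 and C4-C9 with a bond order of 1.30. In the same structure come C4-N6 with a bond order of 1.58 and C2-N6 with a bond order of 1.26. C2-C9 has covered 48% of the way to its product bond order. The blind forecast that the transition state would be late does not hold: the saddle point is central.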